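The question: how high is the barrier of the step `O=C1CC[N+:8](=[CH2:7])[N-:4]1.Fc1cccc([C:3]#[CH:1])c1>>O=C1CC[N:8]2[CH2:7][CH:1]=[C:3](c3cccc(F)c3)[N:4]12`, how long are its two forming bonds at the transition state, and where on the path does that transition state stand? The forecaster could see the structures, the bonds that change, the level of theory, the medium and what was asked; it could see no number of the calculation.

The step drawn here, read from left to right, is a 1,3-dipolar cycloaddition of an azomethine imine to an alkyne.

Partner A is `[CH2:7]=[N+:8]1CCC(=O)[N-:4]1`, which bears N4, C7 and N8, and partner B is `[CH:1]#[C:3]c1cccc(F)c1`, which bears C1 and C3. In partner A, N8 carries the formal positive charge and a double bond to the methylene carbon C7. N4 carries the formal negative charge and is bonded to N8 and to the ring carbonyl carbon. The ring of partner A has five members: N8, N4, the carbonyl carbon and two methylene groups. In partner B, C1 and C3 are joined by a triple bond, C3 bears the fluorophenyl ring, and C1 bears a hydrogen. The new bonds are C7-C1 and N4-C3, C7-N8 drops to a single bond, and the drawn product joins C1 and C3 by a double bond.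

The forecaster reasoned that the aryl group on C3 should stabilise positive charge at that carbon, which would make C1 the more nucleophilic end of the alkyne. It reasoned that C1 should pair with the electrophilic C7 in the stronger, leading contact. The forecaster expected N4-C3 to stay at a longer distance because the lone pair on N4 would be delocalised into the carbonyl. For the barrier, the forecaster judged an unactivated alkyne a less reactive partner than an activated alkene. It judged the azomethine imine a reactive dipole with a small frontier gap toward aryl alkynes. From these two points the forecaster inferred a figure for the barrier. The forecaster reasoned that the step should be strongly exothermic since two bonds would form and, by its mistaken count, only one pi bond would break (in fact two break, one each in C7-N8 and C1-C3). The transition state should therefore sit early, with both forming bonds still long.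

The calculation locates a saddle point with a single imaginary frequency of 373i cm-1. The path runs in one stage. C7-C1 makes up 87% of the stretching of the two forming bonds in the imaginary mode, and N4-C3 makes up 13% of the stretching of the two forming bonds in the imaginary mode. The optimised structure has C7-C1 at 2.11 Å at the transition state. The forecast of 2.20 Å for C7-C1 came out 0.09 Å too long, which counts as a hit. For the other forming bond, the geometry has N4-C3 at 2.54 Å. The forecast of 2.55 Å for N4-C3 came out 0.01 Å too long, which counts as a hit. The finished ring then has C7-C1 at 1.51 Å at the product end of the path and N4-C3 at 1.40 Å.

How far have the bonds come at the saddle point? For this question, by bond order is meant the Wiberg bond order in the IAO basis, by charge the IAO charge, at B3LYP-D3(BJ)/def2-SVP. The structure carries a C7-C1 bond order of 0.38 at the transition state and an N4-C3 bond order of 0.16. C7-C1 has covered 37% of the way to its product bond order, and N4-C3 has covered 15% of the way to its product bond order. The two forming bonds have made 26% of their change in bond order on average. The blind forecast that the transition state would be early holds: the transition state is early.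

The energies remain. For these, the level is ωB97M-V/def2-TZVP//B3LYP-D3(BJ)/def2-SVP in the gas phase, the energies are given in electronic energy and a barrier is counted from the separated molecules, unless something else is named. Across the whole step stands a reaction energy of -58.1 kcal/mol at ωB97M-V/def2-TZVP//B3LYP-D3(BJ)/def2-SVP in the gas phase, in electronic energy, between the separate, relaxed molecules of the two sides. Split by partner, the 10.7 kcal/mol of electronic energy to distort partner A, the 8.1 kcal/mol of electronic energy to distort partner B and the electronic interaction energy of -15.6 kcal/mol between them add up to the barrier of 3.2 kcal/mol in electronic energy above the separated molecules at B3LYP-D3(BJ)/def2-SVP in the gas phase. The height of the step on the home footing is a 9.0 kcal/mol barrier at ωB97M-V/def2-TZVP//B3LYP-D3(BJ)/def2-SVP in the gas phase, in electronic energy, above the separated molecules. The blind forecast of 17.0 kcal/mol for the barrier in electronic energy above the separated molecules at ωB97M-V/def2-TZVP//B3LYP-D3(BJ)/def2-SVP in the gas phase came out 8.0 kcal/mol too high.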